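`CC(=O)O[C:2]([CH:9]=[CH2:3])=[CH2:5].O=C1OC(=O)[CH:8]=[CH:4]1`

Six carbon atoms carry every change in this step: C3, C9, C2 and C5 of the diene `CC(=O)O[C:2]([CH:9]=[CH2:3])=[CH2:5]`, and C4 and C8 of its partner `O=C1OC(=O)[CH:8]=[CH:4]1`. At the saddle point these reacting atoms form a ring of six, and the approach is endo.

Which bonds are new? C3-C4 forms at one end of the diene and C5-C8 forms at the other. The product is `CC(=O)O[C:2]1=[CH:9][CH2:3][C@H:4]2C(=O)OC(=O)[C@H:8]2[CH2:5]1`.

What becomes of the double bonds as drawn? C3-C9 drops to a single bond, and C2-C5 drops to a single bond as well. C4-C8 drops to a single bond inside the anhydride ring. C9-C2 rises to a double bond, and C2 keeps its acetoxy group throughout.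

Where do the structures come from? The saddle point and the minima on both sides were optimised at B3LYP-D3(BJ)/def2-SVP in the gas phase. Each of the other levels is a single point on those structures. A word on the convention comes before any energy: unless something else is named, an energy here is an electronic energy at B3LYP-D3(BJ)/def2-SVP in the gas phase, and a barrier is counted from the separated molecules.

How high is the barrier at the geometry's own level? The optimisation leads to a barrier in electronic energy above the separated molecules at B3LYP-D3(BJ)/def2-SVP in the gas phase that comes to 4.3 kcal/mol.

What does each other level do to that number? The question is put level by level, beginning with the one whose name stands closest to the geometry's own. Set against B3LYP-D3(BJ)/def2-SVP, B3LYP/def2-SVP//B3LYP-D3(BJ)/def2-SVP raises the barrier, counted from the separated molecules, by 11.9 kcal/mol, both in electronic energy in the gas phase.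

Next comes a different name with a different basis set. Set against B3LYP-D3(BJ)/def2-SVP, M06-2X/def2-TZVP//B3LYP-D3(BJ)/def2-SVP raises the barrier, counted from the separated molecules, by 6.8 kcal/mol, both in electronic energy in the gas phase.

The last two levels share their first name and differ in the basis set. Set against B3LYP-D3(BJ)/def2-SVP, ωB97X-D/6-311+G(d,p)//B3LYP-D3(BJ)/def2-SVP raises the barrier, counted from the separated molecules, by 6.9 kcal/mol, both in electronic energy in the gas phase. For the other of the pair, set against B3LYP-D3(BJ)/def2-SVP, ωB97X-D/def2-TZVP//B3LYP-D3(BJ)/def2-SVP raises the barrier, counted from the separated molecules, by 9.0 kcal/mol, both in electronic energy in the gas phase.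

Which barriers stand behind these shifts? In the same order of levels, the single points yield a barrier in electronic energy above the separated molecules at B3LYP/def2-SVP//B3LYP-D3(BJ)/def2-SVP in the gas phase that comes to 16.2 kcal/mol. Then there is a barrier in electronic energy above the separated molecules at M06-2X/def2-TZVP//B3LYP-D3(BJ)/def2-SVP in the gas phase that comes to 11.1 kcal/mol. The third level has a barrier in electronic energy above the separated molecules at ωB97X-D/6-311+G(d,p)//B3LYP-D3(BJ)/def2-SVP in the gas phase that comes to 11.2 kcal/mol. The fourth has a barrier in electronic energy above the separated molecules at ωB97X-D/def2-TZVP//B3LYP-D3(BJ)/def2-SVP in the gas phase that comes to 13.3 kcal/mol.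

What does the step release between reactants and product? At the geometry's own level the calculation finds a reaction energy in electronic energy between the separate, relaxed molecules of the two sides at B3LYP-D3(BJ)/def2-SVP in the gas phase that comes to -48.4 kcal/mol. The single points come in the order already used, starting with a reaction energy in electronic energy between the separate, relaxed molecules of the two sides at B3LYP/def2-SVP//B3LYP-D3(BJ)/def2-SVP in the gas phase that comes to -39.7 kcal/mol. After it stands a reaction energy in electronic energy between the separate, relaxed molecules of the two sides at M06-2X/def2-TZVP//B3LYP-D3(BJ)/def2-SVP in the gas phase that comes to -47.3 kcal/mol. The pair that remains has a reaction energy in electronic energy between the separate, relaxed molecules of the two sides at ωB97X-D/6-311+G(d,p)//B3LYP-D3(BJ)/def2-SVP in the gas phase that comes to -51.6 kcal/mol and a reaction energy in electronic energy between the separate, relaxed molecules of the two sides at ωB97X-D/def2-TZVP//B3LYP-D3(BJ)/def2-SVP in the gas phase that comes to -49.6 kcal/mol.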